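Let us look at the groups around the reacting atoms in what we have on the board: `C[Si](C)(C)C[N:4]=[N+:1]=[N-:7].C[C:6]#[CH:8]>>C[Si](C)(C)C[n:4]1[n:1][n:7][cH:8][c:6]1C`. We take the azide first. N4 is the nitrogen that carries a substituent, a methylene group, and that methylene in turn carries the trimethylsilyl group, so silicon sits one carbon away from N4. N1 is the central nitrogen, drawn with the formal positive charge. N7 is the terminal nitrogen, drawn with the formal negative charge, and it carries no group at all. Now the alkyne. C6 is the internal alkyne carbon and bears a methyl group, while C8 is the terminal carbon and bears a hydrogen. So the drawing pairs the substituted nitrogen with the substituted carbon, and the terminal nitrogen with the terminal carbon.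

The step drawn here, read from left to right, is a 1,3-dipolar cycloaddition of an azide to an alkyne.

Two bonds form: N4-C6 joins the methyl-bearing carbon to the nitrogen with the methylene on it, and N7-C8 joins the terminal nitrogen to the carbon with the hydrogen. On the right of the arrow, N4, N1, N7, C8 and C6 make up one ring. The methylene on N4 and the methyl on C6 stand on neighbouring ring atoms, and C8 keeps its hydrogen.

The drawing leaves open how high the path climbs and where along it the transition state lies, so we fix our terms. For everything that comes, the level is B3LYP-D3(BJ)/def2-SVP in the gas phase, the energies are given in electronic energy and a barrier is counted from the complex of the two partners, unless something else is named. Alongside that, bond orders are Wiberg bond orders in the IAO basis.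

Where does the transition state lie? The transition state is reached at 29% of the stretch of the path in which the bonds change. The atoms to watch there are N4 and C6, and N7 and C8: at 29% of the stretch of the path in which the bonds change, the electronic energy at B3LYP-D3(BJ)/def2-SVP in the gas phase is 19.4 kcal/mol above the complex of the two partners, with N4-C6 at 2.23 Å (bond order 0.26), N7-C8 at 2.14 Å (0.32).

How high is that climb? In the calculation the climb comes out as a barrier of 19.4 kcal/mol above the complex of the two partners, in electronic energy at B3LYP-D3(BJ)/def2-SVP in the gas phase. Beside it stands a barrier of 24.0 kcal/mol above the complex of the two partners, in electronic energy at ωB97M-V/def2-TZVP//B3LYP-D3(BJ)/def2-SVP in the gas phase.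

How far have the two forming bonds come at that saddle point? The two forming bonds have made 22% of their change in bond order at the transition state, on average: by that measure (under 40% early, over 60% late) it is early; where it lies on the way, in per cent of the stretch, is another measure. The path runs in one stage.

Then we look again at N4-C6 and N7-C8: at 75% of the stretch of the path in which the bonds change, the electronic energy at B3LYP-D3(BJ)/def2-SVP in the gas phase is 23.5 kcal/mol below the complex of the two partners, with N4-C6 at 1.75 Å (bond order 0.88), N7-C8 at 1.58 Å (1.04).

From the point at 75% of that stretch the energy has 47.2 kcal/mol yet to fall to the minimum at the product end of the path. The calculation gives a reaction energy of -70.7 kcal/mol between the minima at the two ends of the path, in electronic energy at B3LYP-D3(BJ)/def2-SVP in the gas phase.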